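Question: for the reaction `CO/[C:3]([CH:2]=[O:5])=[C:4](\C)[CH3:6]>>CO/[C:3](=[CH:2]/[OH:5])[C:4](C)=[CH2:6]`, how high is the barrier at each of several levels of theory?

On the left, C3 carries a methoxy group and a formyl group, whose carbon is C2 and whose oxygen is O5. C3 is doubly bonded to C4, and C4 carries two methyl groups. One of these methyl groups is C6, which holds H6. On the right, O5 carries the former H6 as a hydroxyl group on C2, C2 is doubly bonded to C3, and C6 is a methylene end doubly bonded to C4. The methoxy group stays on C3, and the second methyl group stays on C4. H6 travels from C6 to O5, and the atoms between these two are C4, C3 and C2. H6-C6 breaks and H6-O5 forms. C4-C3 drops to a single bond and C3-C2 rises to a double bond. C6-C4 rises to a double bond and C2-O5 drops to a single bond.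

The step drawn here, read from left to right, is a [1,5] sigmatropic shift of hydrogen from a methyl group, cis to the carbonyl group, to the oxygen of an enone or enal, giving a dienol.

The saddle point and the minima on both sides were optimised at B3LYP-D3(BJ)/def2-SVP. Every other level in this answer is a single point on those structures. How high is the barrier at the level of the optimisation, and what is the reaction energy there? What do the other levels give for these two quantities, and how far does each barrier stand from that of the optimisation's level?

The setting, unless another is named: electronic energy, B3LYP-D3(BJ)/def2-SVP, the gas phase; a barrier is measured from the reactant at its lowest located minimum.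

At the optimisation's own level, the calculation gives a 29.5 kcal/mol barrier at B3LYP-D3(BJ)/def2-SVP in the gas phase, in electronic energy, above the reactant at its lowest located minimum, with a 12.3 kcal/mol reaction energy at B3LYP-D3(BJ)/def2-SVP in the gas phase, in electronic energy, between the reactant and the product, each at its lowest located minimum.

Next comes a 29.5 kcal/mol barrier at B3LYP/def2-SVP//B3LYP-D3(BJ)/def2-SVP in the gas phase, in electronic energy, above the reactant at its lowest located minimum, with a 12.4 kcal/mol reaction energy at B3LYP/def2-SVP//B3LYP-D3(BJ)/def2-SVP in the gas phase, in electronic energy, between the reactant and the product, each at its lowest located minimum. At B3LYP-D3(BJ)/def2-SVP, in electronic energy, the D3(BJ) dispersion term moves the barrier, counted from the reactant at its lowest located minimum, by 0.0 kcal/mol, which counts as about the same.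

What does PBE0-D3(BJ)/def2-SVP give on these structures? The step there has a 27.9 kcal/mol barrier at PBE0-D3(BJ)/def2-SVP//B3LYP-D3(BJ)/def2-SVP in the gas phase, in electronic energy, above the reactant at its lowest located minimum, together with an 11.8 kcal/mol reaction energy at PBE0-D3(BJ)/def2-SVP//B3LYP-D3(BJ)/def2-SVP in the gas phase, in electronic energy, between the reactant and the product, each at its lowest located minimum. In electronic energy in the gas phase, the change from B3LYP-D3(BJ)/def2-SVP to PBE0-D3(BJ)/def2-SVP//B3LYP-D3(BJ)/def2-SVP lowers the barrier, counted from the reactant at its lowest located minimum, by 1.6 kcal/mol.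

Three levels remain, taken one basis set after another: M06-2X/6-31G(d), M06-2X/6-311+G(d,p) and M06-2X/def2-TZVP. The first of them carries a 35.0 kcal/mol barrier at M06-2X/6-31G(d)//B3LYP-D3(BJ)/def2-SVP in the gas phase, in electronic energy, above the reactant at its lowest located minimum, alongside a 14.2 kcal/mol reaction energy at M06-2X/6-31G(d)//B3LYP-D3(BJ)/def2-SVP in the gas phase, in electronic energy, between the reactant and the product, each at its lowest located minimum. In electronic energy in the gas phase, the change from B3LYP-D3(BJ)/def2-SVP to M06-2X/6-31G(d)//B3LYP-D3(BJ)/def2-SVP raises the barrier, counted from the reactant at its lowest located minimum, by 5.5 kcal/mol.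

The second of them carries a 32.2 kcal/mol barrier at M06-2X/6-311+G(d,p)//B3LYP-D3(BJ)/def2-SVP in the gas phase, in electronic energy, above the reactant at its lowest located minimum, alongside a 9.2 kcal/mol reaction energy at M06-2X/6-311+G(d,p)//B3LYP-D3(BJ)/def2-SVP in the gas phase, in electronic energy, between the reactant and the product, each at its lowest located minimum. In electronic energy in the gas phase, the change from B3LYP-D3(BJ)/def2-SVP to M06-2X/6-311+G(d,p)//B3LYP-D3(BJ)/def2-SVP raises the barrier, counted from the reactant at its lowest located minimum, by 2.7 kcal/mol.

The third carries a 31.8 kcal/mol barrier at M06-2X/def2-TZVP//B3LYP-D3(BJ)/def2-SVP in the gas phase, in electronic energy, above the reactant at its lowest located minimum, alongside an 8.7 kcal/mol reaction energy at M06-2X/def2-TZVP//B3LYP-D3(BJ)/def2-SVP in the gas phase, in electronic energy, between the reactant and the product, each at its lowest located minimum. In electronic energy in the gas phase, the change from B3LYP-D3(BJ)/def2-SVP to M06-2X/def2-TZVP//B3LYP-D3(BJ)/def2-SVP raises the barrier, counted from the reactant at its lowest located minimum, by 2.3 kcal/mol.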